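`O=[S:3]1(=O)[CH2:5][C:8](C(F)F)=[CH:2][C@H:9]1c1ccccc1>>O=[S:3]=O.FC(F)[C:8](=[CH2:5])/[CH:2]=[CH:9]\c1ccccc1`

`O=[S:3]1(=O)[CH2:5][C:8](F)=[CH:2][C@H:9]1c1ccccc1>>O=[S:3]=O.F[C:8](=[CH2:5])/[CH:2]=[CH:9]\c1ccccc1`

One class holds both reactions shown: taken from left to right as drawn, either one is a cheletropic loss of sulfur dioxide from a 3-sulfolene to a diene.

Same in both: the left-hand side is one molecule, a five-membered ring holding a sulfonyl group, and the right-hand side is two separate molecules, sulfur dioxide and an open-chain diene. Walking round the ring on the left: S3, C5, C8, C2, C9, and back to S3, with the double bond between C8 and C2 and the phenyl group on C9. Two bonds break, the same two in both reactions: C5-S3 and C9-S3. On the right, S3 stands in sulfur dioxide with its two oxygens, bonded to no carbon. The right-hand side has no bond between atoms that were unbonded on the left. What it does have is a different set of double bonds. C5-C8 rises to a double bond, which makes C5 a methylene end. C2-C9 rises to a double bond as well. C8-C2 drops to a single bond.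

The one changed group sits on C8: a difluoromethyl group in the difluoromethyl member, a lone fluorine atom in the fluoro member. On the left, C8 is a ring carbon with no bond to S3, and it is next to C5, whose bond to S3 breaks; C9 is further off, with C2 in between. On the right, the group is still on C8, now the inner diene carbon, double-bonded to C5 and single-bonded to C2.

What is compared throughout is the electronic reaction energy in the gas phase; which member has the lower, that is the more negative, reaction energy is said only for differences above 1.0 kcal/mol; either member's reaction energy is a difference between the separate, relaxed molecules of the two sides: right-hand side less left-hand side; structures are not part of the comparison: reactants and products are those optimised at B3LYP-D3(BJ)/def2-SVP for both levels.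

The difluoromethyl member has a reaction energy of 17.6 kcal/mol at M06-2X/def2-TZVP, the fluoro member one of 14.4 kcal/mol: the fluoro member is lower in reaction energy by 3.2 kcal/mol.

The difluoromethyl member's reaction energy at ωB97M-V/def2-TZVP amounts to 18.5 kcal/mol, the fluoro member's to 15.9 kcal/mol: the fluoro member is lower in reaction energy by 2.6 kcal/mol.

The fluoro member's reaction energy less the difluoromethyl member's equals the energy of an exchange on paper, in which the fluoro member's reaction runs forwards and the difluoromethyl member's backwards.

Putting ωB97M-V/def2-TZVP in place of M06-2X/def2-TZVP shifts the difluoromethyl member's reaction energy by +0.9 kcal/mol and the fluoro member's by +1.5 kcal/mol; the difference was -3.2 kcal/mol and becomes -2.6 kcal/mol: a change of 0.6 kcal/mol.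

The count for this class covers 397 pairs built from 293 reactions: the median shift of a reaction energy is 0.9 kcal/mol in size, the median change of a difference 0.2 kcal/mol; eight in ten differences change by 0.5 kcal/mol or less; 300 pairs can be ranked at M06-2X/def2-TZVP, and at ωB97M-V/def2-TZVP the ranking is unchanged in 285, reversed in none and lost, as too close, in 15; that count includes this pair.

Given a further pair from this class, take the difference at ωB97M-V/def2-TZVP to be its value at M06-2X/def2-TZVP: within 0.5 kcal/mol of that value eight times out of ten; of the 300 ranked pairs the ranking survives in 285; the 0.2 kcal/mol of a difference compares with 0.9 kcal/mol for a reaction energy on its own: at least double; what is measured is the change of level, not the error of either level.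

Held against that rule, this pair's difference changes by 0.6 kcal/mol, outside the rule's 0.5 kcal/mol; at M06-2X/def2-TZVP as at ωB97M-V/def2-TZVP, the lower reaction energy belongs to the fluoro member.

How often such an estimate holds was counted on some computed cases of the class; for further cases it may hold less often.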